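`CC[N+:3](=[CH2:6])[O-:4].C[C:8](CO)=[CH2:2]`

What does swapping the hydroxymethyl group on C8 for a trifluoromethyl group do to the barrier of this cycloaddition, and what differs at the transition state?

Start with the drawing of the hydroxymethyl member: `CC[N+:3](=[CH2:6])[O-:4].C[C:8](CO)=[CH2:2]>>CC[N:3]1[CH2:6][C@@:8](C)(CO)[CH2:2][O:4]1`. In the nitrone `CC[N+:3](=[CH2:6])[O-:4]`, N3 carries the ethyl group, the methylene carbon C6 and the oxygen O4. In the alkene `C[C:8](CO)=[CH2:2]`, C2 is the bare methylene end, and C8 carries a methyl group and the hydroxymethyl group. The other member has `C[C:8](C(F)(F)F)=[CH2:2]`, with a trifluoromethyl group in that place on C8. Nothing else differs. C6-C8 and O4-C2 form in this step, and the product holds a ring of five atoms: N3, C6, C8, C2 and O4. The varied group sits directly on C8, an atom that takes up a new bond.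

From these structures the forecaster reasoned that the stiff trifluoromethyl group would stand in the way of the new bond at C8. It reasoned that electronic help from that group would be slight. The forecaster expected the flexible hydroxymethyl group to stand less in the way. The forecaster argued that the hydroxyl hydrogen could reach across to O4 and steady the transition state. The forecaster concluded that the hydroxymethyl member would have the lower barrier, and it guessed how wide the gap would be.

What follows is electronic energy at ωB97M-V/def2-TZVP on geometries from B3LYP-D3(BJ)/def2-SVP in the gas phase, with each barrier counted from the separated molecules, wherever nothing else is named. The members are compared by their endo transition states, and the exo ones are left out. Endo and exo go by the alkene's methyl group here, and not by the group that is varied. The blind forecast that the hydroxymethyl member would have the lower barrier does not hold: the barrier in electronic energy above the separated molecules at ωB97M-V/def2-TZVP//B3LYP-D3(BJ)/def2-SVP in the gas phase for the trifluoromethyl member, 11.9 kcal/mol, is lower than that for the hydroxymethyl member, 16.0 kcal/mol. As for the size of the gap, the blind forecast of 2.0 kcal/mol for the gap by which the hydroxymethyl member would lie below the other, both barriers taken in electronic energy above the separated molecules at ωB97M-V/def2-TZVP//B3LYP-D3(BJ)/def2-SVP in the gas phase, came out 6.1 kcal/mol too large. Side by side in the calculation, the barrier in electronic energy above the separated molecules at ωB97M-V/def2-TZVP//B3LYP-D3(BJ)/def2-SVP in the gas phase of the hydroxymethyl member lies 4.1 kcal/mol above that of the trifluoromethyl member.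

Now to the two transition states. The bond orders are of Wiberg's kind, in the IAO basis and the charges are IAO charges, at B3LYP-D3(BJ)/def2-SVP. The varied group stands on C8. The bond to ask about next is C6-C8, and C6-C8 at the transition state of the trifluoromethyl member, 2.19 Å, is longer than that bond at the transition state of the hydroxymethyl member, 2.12 Å. The other new bond closes at C2, and O4-C2 at the transition state of the trifluoromethyl member, 2.04 Å, is shorter than that bond at the transition state of the hydroxymethyl member, 2.11 Å. For the trifluoromethyl group, O4-C2 and C6-C8 are about equally far along at the transition state of the trifluoromethyl member. Placed along the path, the transition state of the trifluoromethyl member is early, and the transition state of the hydroxymethyl member is central.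

Next, the two alkene carbons: the charge on C8 at the transition state of the hydroxymethyl member, -0.04 e, is more positive than that at the transition state of the trifluoromethyl member, -0.09 e, and the charge on C2 at the transition state of the hydroxymethyl member, -0.24 e, is more negative than that at the transition state of the trifluoromethyl member, -0.21 e. On the nitrone side, the two members are about the same in the charge on C6 and the charge on O4, all at the transition state.

The step ends at the rings `CCN1C[C@@](C)(CO)CO1` and `CCN1C[C@](C)(C(F)(F)F)CO1`, and the reaction energy in electronic energy between the separate, relaxed molecules of the two sides at ωB97M-V/def2-TZVP//B3LYP-D3(BJ)/def2-SVP in the gas phase for the trifluoromethyl member, -34.4 kcal/mol, and that for the hydroxymethyl member, -33.9 kcal/mol, are about the same.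

How does the barrier go with the C6-C8 distance at the transition state?

In this pair the lower barrier in electronic energy above the separated molecules at ωB97M-V/def2-TZVP//B3LYP-D3(BJ)/def2-SVP in the gas phase goes with the longer C6-C8 distance at the transition state.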